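I read the partners first. In `[CH:3]#[N+:4][CH2-:6]` the carbon C3 carries one hydrogen and a triple bond to the positively charged N4, and N4 is joined to C6, a methylene end with a formal negative charge. In `COC(=O)O[CH:8]=[CH2:9]` the alkene carbon C8 carries the oxygen of the methyl carbonate group, and its neighbour C9 is a plain methylene end. So the two carbons at the ends of the nitrogen unit are C3 and C6, and the two carbons of the alkene are C9 and C8. The drawn product is `COC(=O)O[C@H:8]1[CH2:6][N:4]=[CH:3][CH2:9]1`. It has a five-membered ring made of four carbons and one nitrogen. Two bonds form, C3-C9 and C6-C8. C9-C8 drops to a single bond. In the product N4 carries a double bond to C3 and a single bond to C6, with no formal charge left on it. The methyl carbonate group stays on C8 as drawn, now on a ring carbon next to C6 and C9.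

As drawn, from left to right, this step is a 1,3-dipolar cycloaddition of a nitrile ylide to an alkene.

For the numbers from here on, the level is B3LYP-D3(BJ)/def2-SVP in the gas phase, the energies are given in electronic energy and a barrier is counted from the complex of the two partners, unless something else is named. For the bonds, bond orders are Wiberg bond orders in the IAO basis.

The atoms to watch are C3 with C9 and C6 with C8, and the calculation follows their distances along the path. Once 3% of the stretch of the path in which the bonds change lies behind, the electronic energy at B3LYP-D3(BJ)/def2-SVP in the gas phase has come to 3.5 kcal/mol above the complex of the two partners; C3-C9 measures 2.75 Å (bond order 0.06), C6-C8 measures 2.80 Å (0.05).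

Where does the transition state lie? The transition state lies at 36% of the stretch of the path in which the bonds change. How high is it? The calculation puts this step at a barrier of 8.9 kcal/mol at B3LYP-D3(BJ)/def2-SVP in the gas phase, in electronic energy, above the complex of the two partners. Beside it stands a barrier of 10.4 kcal/mol at ωB97M-V/def2-TZVP//B3LYP-D3(BJ)/def2-SVP in the gas phase, in electronic energy, above the complex of the two partners.

Which of the two new bonds has come further at the transition state? C3-C9 and C6-C8 are about equally far along at the transition state. And how far along their way do the two forming bonds stand there? Early or late is judged here by the bond orders: on average the two forming bonds have come 26% of their way at the transition state (early under 40%, late over 60%), which makes it early; the place on the way, in per cent of the stretch, is a second measure.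

Do C3-C9 and C6-C8 change together or one after the other? Along the path C3-C9 and C6-C8 change together. The path has a single stage.

Now look at C3 and C9 again, and at C6 and C8. Once 49% of the stretch of the path in which the bonds change lies behind, the electronic energy at B3LYP-D3(BJ)/def2-SVP in the gas phase has come to 5.5 kcal/mol above the complex of the two partners; C3-C9 measures 2.22 Å (bond order 0.47), C6-C8 measures 2.29 Å (0.45). From the point at 49% of that stretch the energy has 72.7 kcal/mol yet to fall to the minimum at the product end of the path. The step has a -67.2 kcal/mol reaction energy at B3LYP-D3(BJ)/def2-SVP in the gas phase, in electronic energy, between the minima at the two ends of the path. With the geometries unchanged, a better level, ωB97M-V/def2-TZVP, gives this step a reaction energy of -75.2 kcal/mol.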